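We start at the reactant end, where nothing has changed yet and every bond stands as drawn. On the left of the board we have the azide `COC(=O)[N:5]=[N+:3]=[N-:1]`, a chain of three nitrogens. N5 carries the methoxycarbonyl group and is double-bonded to N3, which bears the formal positive charge; N3 is double-bonded to N1, which bears the formal negative charge. On the right we have the alkene `COC(=O)O[CH:7]=[C:8](C)C`. C7 carries one hydrogen and an oxygen of the methyl carbonate group, C8 carries two methyl groups, and a double bond joins C7 and C8. The whole step as drawn is `COC(=O)[N:5]=[N+:3]=[N-:1].COC(=O)O[CH:7]=[C:8](C)C>>COC(=O)O[C@@H:7]1[N:1]=[N:3][N:5](C(=O)OC)[C:8]1(C)C`.

As drawn, from left to right, this step is a 1,3-dipolar cycloaddition of an azide to an alkene.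

Reading across the arrow, we see that two bonds form: N5-C8 and N1-C7. Each end of the nitrogen chain is joined to one alkene carbon, so a ring of five atoms closes: C7, N1, N3, N5 and C8. In the drawn ring, N5-N3 drops to a single bond, and C8-C7 drops to a single bond. The methoxycarbonyl group stays on N5, the carbonate oxygen stays on C7, and both methyl groups stay on C8.

We need two conventions on the board as we walk along the path. For the energies, here the level is B3LYP-D3(BJ)/def2-SVP in the gas phase, energies are told in electronic energy and a barrier is measured from the complex of the two partners, save where something else is named. The bond orders are of Wiberg's kind, in the IAO basis.

Let us keep our eyes on the pairs that carry the new bonds, N5 with C8 and N1 with C7; in the calculation, 2% into the stretch of the path in which the bonds change, the electronic energy at B3LYP-D3(BJ)/def2-SVP in the gas phase stands at 17.4 kcal/mol above the complex of the two partners; N5-C8 is 2.49 Å long (bond order 0.05), N1-C7 is 2.61 Å long (0.06).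

Where does the transition state lie? The transition state is reached at 40% of the stretch of the path in which the bonds change.

How high is it? In the calculation, the climb comes out as a 24.5 kcal/mol barrier at B3LYP-D3(BJ)/def2-SVP in the gas phase, in electronic energy, above the complex of the two partners. Right beside it we write a 28.6 kcal/mol barrier at ωB97M-V/def2-TZVP//B3LYP-D3(BJ)/def2-SVP in the gas phase, in electronic energy, above the complex of the two partners.

How far have the forming bonds come at the transition state? The two forming bonds have made 32% of their change in bond order at the transition state, on average: by that measure (under 40% early, over 60% late) it is early; where it lies on the way, in per cent of the stretch, is another measure. Along the path the bonds change in one stage.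

We return to N5-C8 and N1-C7, and the calculation tells us that 98% into the stretch of the path in which the bonds change, the electronic energy at B3LYP-D3(BJ)/def2-SVP in the gas phase stands at 6.3 kcal/mol below the complex of the two partners; N5-C8 is 1.66 Å long (bond order 0.83), N1-C7 is 1.50 Å long (0.95).

The path goes on beyond the point at 98% of that stretch: the energy there is still 12.1 kcal/mol above the minimum at the product end of the path. Across the whole step we arrive at a -18.4 kcal/mol reaction energy at B3LYP-D3(BJ)/def2-SVP in the gas phase, in electronic energy, between the minima at the two ends of the path.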